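`CS(=O)(=O)[C:3](C)=[CH2:2].C[C:6](=[O:9])[O:8][OH:1]>>CS(=O)(=O)[C@:3]1(C)[CH2:2][O:1]1.C[C:6]([OH:9])=[O:8]`

`C[C:3](C)=[CH2:2].C[C:6](=[O:9])[O:8][OH:1]>>C[C:3]1(C)[CH2:2][O:1]1.C[C:6]([OH:9])=[O:8]`

Read from left to right, both reactions drawn here are of one class: each is an epoxidation of an alkene by a peracid (the Prilezhaev reaction).

The single change is the group on C3: the methylsulfonyl member has a methylsulfonyl group there, its sulfur bonded straight to C3, and the methyl member has a methyl group. Everything else in the two drawings is shared. C3 also bears a methyl group that stays in place, and it is double-bonded to C2, a methylene end. The methyl member's alkene is isobutene; the methylsulfonyl member's alkene is a sulfone. The oxidant in both is peracetic acid: C6 carries a methyl group, is double-bonded to O9 and singly bonded to O8, and the chain runs on from O8 to O1 and ends in H1. Three bonds form: C2-O1, C3-O1 and H1-O9. Two bonds break: O1-O8 and O1-H1. C2-C3 drops to a single bond, C6-O9 drops to a single bond, and O8-C6 rises to a double bond. The changed group stands directly on C3, an atom that gains a bond. Each reaction gives two products. One is an epoxide, a three-membered ring. Its ring atoms are C2, C3 and O1, and C3 keeps both its substituents. The other product, in both reactions, is acetic acid, with the former H1 now on O9.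

Gaps of 1.0 kcal/mol or less are left uncalled; the zero of both barriers is the separated molecules; the level B3LYP-D3(BJ)/def2-SVP and the gas phase apply to every barrier here; the geometries come from B3LYP-D3(BJ)/def2-SVP for both kinds of energy, the harmonic frequencies from the same level; 298.15 K and 1 atm, ideal gas, are the conditions of the free energies; two freely moving molecules have become one body at the saddle point, which trades translation and rotation for vibration, and the free energy counts this trade where the electronic energy does not.

The methylsulfonyl member's barrier stands at 12.8 kcal/mol and the methyl member's at 10.9 kcal/mol in electronic energy; the methyl member's is the lower by 1.9 kcal/mol.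

In free energy the calculation gives 23.1 kcal/mol for the methylsulfonyl member and 20.7 kcal/mol for the methyl member: the two lie 2.4 kcal/mol apart, and the methyl member has the lower barrier.

The barriers move by +10.3 kcal/mol for the methylsulfonyl member and by +9.8 kcal/mol for the methyl member between electronic energy and free energy; the methyl member's barrier less the methylsulfonyl member's makes a gap of -1.9 kcal/mol before the change and of -2.4 kcal/mol after, a move of 0.5 kcal/mol.

For the 551 pairs counted in this class, which 404 reactions make up, a barrier's move has a median size of 10.9 kcal/mol, a gap's move one of 0.3 kcal/mol, and eight of ten gaps move by no more than 0.8 kcal/mol; where the gap is called in electronic energy, in 390 pairs, the order holds in free energy in 361, turns in none and is too close to call in 29; the count takes in this pair too.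

Turning to a further pair of the class, the gap in electronic energy carries over to free energy as it is, within 0.8 kcal/mol in eight cases of ten; a barrier by itself moves by 10.9 kcal/mol in the median, at least twice as far as a gap (0.3 kcal/mol); these numbers leave aside how near the harmonic treatment comes to the truth.

This pair's gap moves by 0.5 kcal/mol, within the allowance of 0.8 kcal/mol; the methyl member has the lower barrier in electronic energy and in free energy alike: the order holds.

How often such an estimate holds was counted on some computed cases of the class; for further cases it may hold less often.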